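Which groups sit on the reacting atoms of `O=[S:3]1(=O)[CH2:9][CH:4]=[CH:7][CH2:5]1>>O=[S:3]=O.[CH2:9]=[CH:4][CH:7]=[CH2:5]`? S3 bears two oxygen atoms, each drawn with a double bond, and the two methylene groups C9 and C5. On its other side, each methylene carbon is joined to one carbon of the alkene: C9 to C4, and C5 to C7. C4 and C7 each bear one hydrogen atom, and C9 and C5 each bear two.

The step drawn here, read from left to right, is a cheletropic loss of sulfur dioxide from a 3-sulfolene to a diene.

What does the reactant look like as a whole? It is a ring of five atoms, and going round it one meets S3, C9, C4, C7, C5 and then S3 again. Sulfur is the one atom in the ring that is not carbon. The ring has one carbon-carbon double bond, C4-C7, and its two carbon-sulfur bonds are drawn single. It carries no substituent on any of its carbons, only hydrogen atoms.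

Which bonds to sulfur are lost? C9-S3 breaks, and C5-S3 breaks in the same step. Both bonds end on S3, which keeps its two oxygen atoms. No hydrogen atom changes its carbon.

What becomes of the four carbons? C9-C4 rises to a double bond. C7-C5 rises to a double bond. C4-C7 drops to a single bond.

Which molecules stand on the right? S3 now leaves as `O=S=O`, bearing its two oxygen atoms and no carbon. The diene `[CH2:9]=[CH:4][CH:7]=[CH2:5]` is an open chain, with C9 and C5 as its methylene ends, each in a new double bond.

Barriers from the reactant at its lowest located minimum, in electronic energy, in the gas phase, on geometries optimised at B3LYP-D3(BJ)/def2-SVP. The barrier of this step: 18.9 kcal/mol at B3LYP/def2-SVP; 19.3 kcal/mol at B3LYP-D3(BJ)/def2-SVP; the move, +0.4 kcal/mol. In its class, 477 steps computed alike, the same change comes to 0.0 kcal/mol in the median and to between -1.0 kcal/mol and +1.1 kcal/mol in eight of ten: this step lies inside that span. A small median move, 0.0 kcal/mol: on a next step of this class computed alike allow for 1.1 kcal/mol around the barrier at B3LYP/def2-SVP with the median added: so near the sum came to the barrier at B3LYP-D3(BJ)/def2-SVP in eight of ten or more of these steps. On this step itself 18.9 kcal/mol with the median added gives 18.9 kcal/mol, 0.4 kcal/mol from the 19.3 kcal/mol at B3LYP-D3(BJ)/def2-SVP: within that allowance. With the geometries unchanged, a better level, ωB97M-V/def2-TZVP, gives this step a barrier of 33.4 kcal/mol.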